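`C[C:9](=[CH2:4])[C:8](F)=[CH2:1].CCC/[CH:3]=[N:6]/C`

The ring of reacting atoms at the saddle point has six members, C1, C8, C9, C4, C3 and N6, in this reaction: `C[C:9](=[CH2:4])[C:8](F)=[CH2:1].CCC/[CH:3]=[N:6]/C>>CCC[C@@H:3]1[CH2:4][C:9](C)=[C:8](F)[CH2:1][N:6]1C`. The step drawn here, read from left to right, is a hetero-Diels-Alder reaction of a diene with a heterodienophile.

Reading the drawing: the diene has its two methylene ends at C1 and C4, with the fluorine on C8 and a methyl group on C9. The heterodienophile has its double bond at C3-N6, with the propyl chain on C3 and a methyl group on N6. Two bonds form, C4-C3 and C1-N6. C3-N6 drops to a single bond. C4-C9 and C8-C1 each drop to a single bond as well, and C9-C8 rises to a double bond. The product carries the fluorine and the methyl group on the two carbons of that new double bond, and N6 ends up bonded to C1, C3 and its methyl group. The saddle point is endo, with propyl as the reference group.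

The saddle point and the minima on both sides were optimised at B3LYP-D3(BJ)/def2-SVP, and every other level in these notes is a single point on those geometries. What do I want to pin down for later? What does going from the geometry's own level to each other level do to the barrier? How high is the barrier at each of them? And what becomes of the reaction energy? The level is B3LYP-D3(BJ)/def2-SVP in the gas phase, the energies are given in electronic energy and a barrier is counted from the separated molecules, unless something else is named.

Shifts first, each counted from the geometry's own level, beginning with a level that has a different basis set and carries no dispersion term. Set against B3LYP-D3(BJ)/def2-SVP, B3LYP/6-31G(d)//B3LYP-D3(BJ)/def2-SVP raises the barrier, counted from the separated molecules, by 9.9 kcal/mol; both barriers are in electronic energy in the gas phase. Next, the dispersion term alone, on the basis set of the geometry. At B3LYP-D3(BJ)/def2-SVP, in electronic energy, the D3(BJ) dispersion term lowers the barrier, counted from the separated molecules, by 10.2 kcal/mol. Two shifts remain. Set against B3LYP-D3(BJ)/def2-SVP, B3LYP-D3(BJ)/def2-TZVP//B3LYP-D3(BJ)/def2-SVP raises the barrier, counted from the separated molecules, by 3.8 kcal/mol; both barriers are in electronic energy in the gas phase. Then the final shift. Set against B3LYP-D3(BJ)/def2-SVP, ωB97M-V/def2-TZVP//B3LYP-D3(BJ)/def2-SVP raises the barrier, counted from the separated molecules, by 6.4 kcal/mol; both barriers are in electronic energy in the gas phase.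

Now the barriers themselves, in that order of levels, with the geometry's own level at the head of the row. The calculation starts the row with a barrier of 22.7 kcal/mol at B3LYP-D3(BJ)/def2-SVP in the gas phase, in electronic energy, above the separated molecules. Second in the row stands a barrier of 32.6 kcal/mol at B3LYP/6-31G(d)//B3LYP-D3(BJ)/def2-SVP in the gas phase, in electronic energy, above the separated molecules. Beside it I note a barrier of 32.9 kcal/mol at B3LYP/def2-SVP//B3LYP-D3(BJ)/def2-SVP in the gas phase, in electronic energy, above the separated molecules. The row goes on with a barrier of 26.5 kcal/mol at B3LYP-D3(BJ)/def2-TZVP//B3LYP-D3(BJ)/def2-SVP in the gas phase, in electronic energy, above the separated molecules. It closes with a barrier of 29.1 kcal/mol at ωB97M-V/def2-TZVP//B3LYP-D3(BJ)/def2-SVP in the gas phase, in electronic energy, above the separated molecules.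

Now the reaction energies, in that order again. At the head of this row the calculation has a reaction energy of -32.8 kcal/mol at B3LYP-D3(BJ)/def2-SVP in the gas phase, in electronic energy, between the separate, relaxed molecules of the two sides. Then comes a reaction energy of -22.6 kcal/mol at B3LYP/6-31G(d)//B3LYP-D3(BJ)/def2-SVP in the gas phase, in electronic energy, between the separate, relaxed molecules of the two sides. Beside it stands a reaction energy of -23.8 kcal/mol at B3LYP/def2-SVP//B3LYP-D3(BJ)/def2-SVP in the gas phase, in electronic energy, between the separate, relaxed molecules of the two sides. Next in the row I note a reaction energy of -24.7 kcal/mol at B3LYP-D3(BJ)/def2-TZVP//B3LYP-D3(BJ)/def2-SVP in the gas phase, in electronic energy, between the separate, relaxed molecules of the two sides. The row ends on a reaction energy of -32.7 kcal/mol at ωB97M-V/def2-TZVP//B3LYP-D3(BJ)/def2-SVP in the gas phase, in electronic energy, between the separate, relaxed molecules of the two sides.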